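What comes to mind on seeing `C[c:3]1[n:5][n:4](C2CCCC2)[c:1](=O)[o:8]1>>C[C:3]#[N+:5][N-:4]C1CCCC1.O=[C:1]=[O:8]`? The forecaster pictured a five-membered ring splitting into two closed-shell fragments. As drawn, from left to right, this step is a loss of carbon dioxide from a 1,3,4-oxadiazol-2(3H)-one to a nitrile imine.

What can be read off the drawing? The ring holds five atoms: C1, N4, N5, C3 and O8. C3 bears the methyl group, N4 bears the cyclopentyl group, and C1 carries the exocyclic oxygen. On the right of the arrow C3 is triply bound to N5, N5 carries the positive charge and N4 the negative one. C1 and O8 leave with the exocyclic oxygen as carbon dioxide. Two ring bonds have to break, C3-O8 and N4-C1, and none forms. Three things must be settled before anything can be said of this step: how far each of those bonds has gone at the transition state, where that point stands on the path, and how high it lies.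

The forecaster reasoned that the products were a high-energy dipole and a very stable small molecule. It concluded that the step should be uphill. The forecaster argued that rings of this kind needed forcing heat. From that it inferred the height of the barrier. The forecaster reasoned that an uphill step should have a transition state resembling the products. It expected a late transition state, with both breaking bonds stretched and the C3-N5 and N5-N4 bonds contracting toward the nitrile imine.

Would the two breaking bonds stretch equally? The forecaster thought they should differ. The forecaster judged N4-C1 to be amide-like, with the nitrogen lone pair shared into the carbonyl. It reasoned that this bond would be the first to form in the reverse direction. It argued that C3-O8 was the weaker bond and should be the more broken one at the transition state.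

The lengths can be checked at once. Begin with the reactant ring, where the calculation has C3-O8 measuring 1.36 Å at the reactant end of the path and N4-C1 measuring 1.37 Å. How far apart do C3 and O8 stand at the saddle point? The optimised structure has C3-O8 measuring 2.50 Å at the transition state. The forecast of 2.25 Å for C3-O8 is 0.25 Å shorter than the calculated value. And N4 and C1? Here the computed geometry shows N4-C1 measuring 1.67 Å. The forecast of 1.75 Å for N4-C1 is 0.08 Å longer than the calculated value and counts as a hit.

A length says how far two atoms stand apart; what has to be asked next is how much bonding remains between them. The charges are IAO charges and the bond orders are of Wiberg's kind, in the IAO basis. The bond order of C3-O8 at the transition state, 0.10, is smaller than that of N4-C1, 0.61. What of the bonds that stay? The calculation assigns a C3-N5 bond order of 2.27 at the transition state, an N5-N4 bond order of 1.26 and a C1-O8 bond order of 1.59.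

Where does the charge sit as the ring opens? The path runs from a charge of -0.31 e on O8 at the reactant end of the path to a charge of -0.53 e on O8 at the transition state. On the nitrogen side stand a charge of -0.07 e on N4 at the reactant end of the path and a charge of -0.15 e on N4 at the transition state. At the methyl-bearing carbon stand a charge of 0.31 e on C3 at the reactant end of the path and a charge of 0.21 e on C3 at the transition state. At the carbonyl carbon stand a charge of 0.53 e on C1 at the reactant end of the path and a charge of 0.57 e on C1 at the transition state.

How far has each breaking bond come? C3-O8 has made 91% of its change in bond order, and N4-C1 has made 48% of its change in bond order. On average the two breaking bonds stand at 70% of their change in bond order, with a synchronicity of 0.70 at the transition state. As for the course of the change, along the path the bonds change in one stage. Along the path N4-C1 lags behind C3-O8. That leaves the place of the saddle point on the path. The blind forecast that the transition state would be late holds: the saddle point is late.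

The last thing to ask is what all this costs. What follows is electronic energy at B3LYP-D3(BJ)/def2-SVP in the gas phase wherever nothing else is named, with each barrier counted from the reactant at its lowest located minimum. How far apart do the two sides of the arrow lie? Between them stands a reaction energy of 50.6 kcal/mol in electronic energy between the separate, relaxed molecules of the two sides at B3LYP-D3(BJ)/def2-SVP in the gas phase. And the saddle point itself? The climb comes out as a barrier of 55.4 kcal/mol in electronic energy above the reactant at its lowest located minimum at B3LYP-D3(BJ)/def2-SVP in the gas phase. The blind forecast of 38.0 kcal/mol for the barrier in electronic energy above the reactant at its lowest located minimum at B3LYP-D3(BJ)/def2-SVP in the gas phase lies 17.4 kcal/mol under the calculated value.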